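`O=c1o[cH:5][cH:2][cH:6][cH:1]1.CC(C)[C:7](C)=[CH2:3]`

You find a carbonyl carbon next to C1, the ring oxygen next to C5, and a methyl and an isopropyl group on C7 in the reaction as drawn: `O=c1o[cH:5][cH:2][cH:6][cH:1]1.CC(C)[C:7](C)=[CH2:3]>>CC(C)[C@:7]1(C)[C@H:1]2C(=O)O[C@H:5]([CH:2]=[CH:6]2)[CH2:3]1`. The step drawn here, read from left to right, is a Diels-Alder reaction of a 2-pyrone with an alkene. What are you looking at on the left? The pyrone is a six-membered ring, and C1, C6, C2 and C5 are four ring carbons in a row, each carrying one hydrogen. Its partner is an alkene with its double bond between C7 and C3, and C3 is a methylene end. And on the right? One molecule stands there, a bridged bicyclic lactone, in which three bridges of two atoms each join C1 and C5. Which bonds are new? Two bonds form, C1-C7 and C5-C3. Which are gone? None of the drawn connections is lost, but C7-C3 drops to a single bond, as do C1-C6 and C2-C5, and C6-C2 rises to a double bond. What do the reacting atoms carry on the product side? You can count four carbon neighbours on C7, while C1 keeps one hydrogen and C5 keeps one hydrogen and its oxygen. C3 is a methylene group between C7 and C5. The two levels differ in how the energy is computed, not in the structures: the geometries are those of B3LYP-D3(BJ)/def2-SVP; all energies are electronic energies in the gas phase; reaction energies are differences between the separate, relaxed molecules of the two sides. This step's reaction energy reads -23.4 kcal/mol at B3LYP-D3(BJ)/def2-SVP and -16.6 kcal/mol at B3LYP-D3(BJ)/def2-TZVP: a shift of +6.8 kcal/mol. In this class, with 317 steps counted, the median shift is +7.0 kcal/mol, with eight of ten between +6.2 kcal/mol and +8.4 kcal/mol; this step is among those counted and lies inside that span. On a further step of the class, its reaction energy at B3LYP-D3(BJ)/def2-SVP plus 7.0 kcal/mol stands for the one at B3LYP-D3(BJ)/def2-TZVP; 1.4 kcal/mol is the margin (how far that span reaches from its median); what the margin covers is the shift's spread among the counted steps, not the error of either level. This step by the rule: -23.4 kcal/mol plus 7.0 kcal/mol comes to -16.4 kcal/mol, where B3LYP-D3(BJ)/def2-TZVP gives -16.6 kcal/mol, 0.2 kcal/mol away, inside the margin. With the geometries unchanged, a better level, ωB97M-V/def2-TZVP, gives this step a reaction energy of -29.0 kcal/mol.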